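How high is the barrier of this step, and how long is the new bond at its transition state?

Let us take it from the forecaster's seat. The forecaster saw the structures, the bonds that change, the level and the medium, and it saw no number of the calculation. The reaction as drawn is `CC(N1c2ccccc2S[C@@H]1c1c[cH:9][cH:2][c:1](c1)OCCCN(C)C)=O.[CH3:8]>>[C@@H:2]1([CH:9]=CC(=C[C:1]1OCCCN(C)C)[C@H]1Sc2c(cccc2)N1C(C)=O)[CH3:8]`.

The change drawn is an attack of a small carbon radical at a carbon of a six-membered aromatic ring.

Read the drawing with care. C2-C8 forms between the methyl carbon and the ring carbon C2, which stands next to C1, the carbon that bears the ether chain. C2-C1 and C9-C2 drop to single bonds in the product.

The forecaster reasoned that the unpaired electron would spread over the ring positions ortho and para to C2. It thought the oxygen on C1 would give that radical some stabilisation, and it expected the ring substituent para to C2 to add a small further benefit. The forecaster assumed that polar effects would be small because the methyl radical should be nearly neutral. It reasoned that the barrier should sit near that of methyl addition to plain benzene. It expected a slightly smaller value because of the radical stabilisation and because the large substrate should offer dispersion attraction to the incoming radical. The forecaster judged that the step should be exothermic with an early transition state, so it expected the new bond to remain long there.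

Now for the calculation.

Behind the geometries and energies stands OrbMol v2, which is a neural network potential.

The zero is the separate molecules, with gas-phase electronic energy.

For this step the calculation arrives at a barrier of 8.0 kcal/mol. A single initial conformer lies behind the barrier.

The blind forecast of 7.5 kcal/mol for the barrier proved 0.5 kcal/mol too low.

Between the two sides lies a reaction energy that comes to -16.4 kcal/mol between the separated, relaxed molecules of both sides.

Now the geometry, beginning with the two ring bonds at C2. The reactant picture has C2-C1 of length 1.39 Å at the start of the path and C9-C2 measuring 1.39 Å at the path's start. Next come C2-C1 measuring 1.42 Å at the saddle point and C9-C2 measuring 1.42 Å at the saddle point. The third picture offers C2-C1 measuring 1.50 Å at the end of the path and C9-C2 measuring 1.50 Å at the product end.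

That leaves the new bond, the second half of your question. The computed structures give C2-C8 at 1.55 Å at the path's end and C2-C8 measuring 2.17 Å in the transition structure.

The forecast of 2.30 Å for C2-C8 lay 0.13 Å too long. The potential approximates ωB97M-V with def2-TZVPD. The energy of the separated reactants was raised by four tenths of a kcal/mol, a shift fitted to DFT on like steps.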